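The question is which bonds have to be made and broken in `O=C[C:8]([CH:1]=[CH2:6])=[CH2:2].C1CC1[CH:5]=[S:7]>>O=C[C:8]1=[CH:1][CH2:6][S:7][C@@H:5](C2CC2)[CH2:2]1`, and what barrier this step has.

The step drawn here, read from left to right, is a hetero-Diels-Alder reaction of a diene with a thiocarbonyl compound.

Two bonds must form, C2-C5 and C6-S7, and no sigma bond breaks. The diene `O=C[C:8]([CH:1]=[CH2:6])=[CH2:2]` is the four-carbon chain C2, C8, C1, C6, with methylene ends at C2 and C6. C1 carries one hydrogen, and C8 carries the formyl group. The thiocarbonyl compound `C1CC1[CH:5]=[S:7]` brings the double bond C5-S7, and C5 carries the cyclopropyl group and one hydrogen. C2 attaches to C5, and C6 attaches to S7. C2-C8 drops to a single bond, as do C1-C6 and C5-S7, while C8-C1 rises to a double bond. The product `O=C[C:8]1=[CH:1][CH2:6][S:7][C@@H:5](C2CC2)[CH2:2]1` has a new six-membered ring containing sulfur, with its one carbon-carbon double bond between C8 and C1. C5 now bears S7, C2, the cyclopropyl group and one hydrogen, and it is drawn as a stereocentre.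

On geometries from B3LYP-D3(BJ)/def2-SVP throughout: electronic energies in the gas phase, with barriers from the separated molecules. This step's numbers are for its exo transition state.

The barrier of this step: 10.0 kcal/mol at M06-2X/def2-TZVP; 10.5 kcal/mol at ωB97M-V/def2-TZVP; the move, +0.5 kcal/mol.

Its class, 148 steps computed alike, has a median of +0.6 kcal/mol for that change, with eight of ten from -0.5 kcal/mol to +1.2 kcal/mol: this step lies inside that span.

The class moves by +0.6 kcal/mol in the median, by less than its allowance; on a single step the median may help or not; for a next step computed alike expect the barrier at ωB97M-V/def2-TZVP within 1.1 kcal/mol of its barrier at M06-2X/def2-TZVP plus the class's median: no fewer than eight of ten counted steps lay within the allowance.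

Before anything is added, this step's two barriers stand 0.5 kcal/mol apart; the median puts the sum at 10.6 kcal/mol, a distance of 0.1 kcal/mol: within the allowance.

The 148 steps counted do not include this step.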